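Read the groups at the reacting atoms straight off the drawing: `C[C:5]#[N+:1][CH2-:6].C[C:3]#[C:8]c1cccc([N+](=O)[O-])c1>>C[C:5]1=[N:1][CH2:6][C:8](c2cccc([N+](=O)[O-])c2)=[C:3]1C`. The step drawn here, read from left to right, is a 1,3-dipolar cycloaddition of a nitrile ylide to an alkyne.

The ylide reacts through a chain of three atoms: C5, N1 and C6. C5 carries a methyl group and is joined to N1 by a triple bond. N1 bears a formal positive charge. C6 is a methylene end with two hydrogens and a formal negative charge. The alkyne has its triple bond between C3 and C8. C3 carries a methyl group. C8 carries a phenyl ring, and that ring has a nitro group meta to the point where C8 is attached.

Two bonds form. C5-C3 is one new bond, joining the methyl-bearing end of the ylide to the methyl-bearing carbon of the alkyne. C6-C8 is the other new bond, joining the methylene end to the carbon that bears the phenyl ring. The product is a five-membered ring of four carbons and one nitrogen. C3-C8 is drawn there as a double bond, and the carbon-nitrogen triple bond at C5 is drawn as a double bond. The formal charges of the ylide are gone from N1 and C6. The methyl groups on C5 and C3 stand on neighbouring ring atoms, and the nitrophenyl group on C8 stands next to the ring methylene C6.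

The barriers told here are electronic energies, all at B3LYP-D3(BJ)/def2-SVP; a solvent model enters by single points alone, on the geometries optimised in the gas phase; each barrier stands above the separated molecules. This step's barrier stands at 5.0 kcal/mol in the gas phase and at 6.2 kcal/mol in a conductor-like polarizable continuum model of acetonitrile: a change of +1.2 kcal/mol. Among the steps counted for the class, 305 in all, the shifts centre on a median of +1.8 kcal/mol, with eight of ten inside +1.1 kcal/mol to +2.6 kcal/mol; this step belongs to those counted and lies within that span. When a further step of the class is taken up, the estimate of the barrier in the conductor-like model of acetonitrile is the value in the gas phase plus 1.8 kcal/mol; the margin that goes with the estimate is 0.8 kcal/mol (so far does the span reach from its median); the margin is on the shift alone, not on how true the continuum model is. Taking this step as the case, 5.0 kcal/mol plus 1.8 kcal/mol is 6.8 kcal/mol; the calculation in the conductor-like model of acetonitrile gives 6.2 kcal/mol, so that 0.6 kcal/mol lies between the two, inside the margin; had nothing been added, 1.2 kcal/mol would lie between the two.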